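`CCC(=O)[C:5]1=[C:8](C(F)(F)F)[N:3](C)[C:2](=[O:1])[C:6]1=O>>CCC(=O)[C:5](/[C:8](C(F)(F)F)=[N:3]/C)=[C:6]=O.[C-:2]#[O+:1]`

`CC(=O)N(C)[C:5]1=[C:8](C(F)(F)F)[N:3](C)[C:2](=[O:1])[C:6]1=O>>CC(=O)N(C)[C:5](/[C:8](C(F)(F)F)=[N:3]/C)=[C:6]=O.[C-:2]#[O+:1]`

Read from left to right, both reactions drawn here are of one class: each is a loss of carbon monoxide from a pyrrole-2,3-dione to an imidoylketene.

The propanoyl member and the acetyl(methyl)amino member start from the same five-membered ring, built from one nitrogen and four carbon atoms. The ring runs from N3 through C2, C6, C5 and C8 back to N3. N3 carries a methyl group and C8 a trifluoromethyl group. C2 carries the carbonyl oxygen O1, C6 carries a second carbonyl oxygen, and C5 and C8 share the double bond of the ring. In both members two bonds break, N3-C2 and C2-C6, and no new bond forms. C2 and O1 leave as carbon monoxide, one of the two products. C2-O1 rises to a triple bond; in the remaining chain, N3-C8 rises to a double bond, C6-C5 rises to a double bond, and C5-C8 drops to a single bond. The other product is thus an open-chain imidoylketene: C6 holds its oxygen and is doubly bonded to C5, while C8 keeps its trifluoromethyl group and is doubly bonded to the methyl-bearing N3. The one changed group sits on C5. In the propanoyl member it is joined to C5 through its carbonyl carbon, and in the acetyl(methyl)amino member through a nitrogen that bears a methyl and an acetyl group. C5 is therefore an atom whose bonds change order while it keeps all its neighbours, and it stands next to C6, an atom of a breaking bond. The group stays on C5 in the product, with its own bonds drawn alike on both sides.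

The numbers compared are electronic energies at B3LYP-D3(BJ)/def2-SVP; a barrier means, for both members, the height above the reactant at its lowest located minimum; one set of geometries, from the gas phase, serves both media; two barriers that lie 1.0 kcal/mol or less apart count as too close to call.

The propanoyl member comes to a barrier of 43.9 kcal/mol in the gas phase, the acetyl(methyl)amino member to one of 49.8 kcal/mol; the gap is 5.9 kcal/mol, and the lower barrier is the propanoyl member's.

In a conductor-like polarizable continuum model of acetonitrile one finds a barrier of 47.1 kcal/mol for the propanoyl member and of 53.2 kcal/mol for the acetyl(methyl)amino member; the gap is 6.1 kcal/mol, and the lower barrier is the propanoyl member's.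

Set against the gas phase, the conductor-like model of acetonitrile moves the propanoyl member's barrier by +3.2 kcal/mol and the acetyl(methyl)amino member's by +3.4 kcal/mol; the acetyl(methyl)amino member's barrier less the propanoyl member's makes a gap of +5.9 kcal/mol before the change and of +6.1 kcal/mol after, a move of 0.2 kcal/mol.

Over 218 counted pairs, made of 155 reactions of this class, the sizes of the moves have these medians: 5.0 kcal/mol for a barrier, 0.6 kcal/mol for a gap; for eight of ten gaps the move is 1.5 kcal/mol or less; where the gap is called in the gas phase, in 152 pairs, the order holds in the conductor-like model of acetonitrile in 138, turns in none and is too close to call in 14; this pair is among those counted.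

For a further pair of this class, the gap in the gas phase carries over to the conductor-like model of acetonitrile as it is, within 1.5 kcal/mol in eight cases of ten; against a gap's 0.6 kcal/mol, a barrier's own median move is 5.0 kcal/mol: twice as much or more; none of these numbers says how accurate the continuum model is.

The gap of this pair moves by 0.2 kcal/mol, which lies within the 1.5 kcal/mol that covers eight cases of ten; the order of the two holds, with the propanoyl member the lower in the gas phase as in the conductor-like model of acetonitrile.

How often such an estimate holds was counted on some computed cases of the class; for further cases it may hold less often.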